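Step for these notes: `O=C[C:7]1=[CH:3][CH2:4][S:2][CH:8]=[CH:5]1>>O=C/[C:7]([CH:3]=[CH2:4])=[CH:5]/[CH:8]=[S:2]`.

S2-C4 is the one bond that has to break, and no pair of atoms that starts apart ends up bonded. Everything else is a relabelling of double bonds along the same chain of atoms. S2-C8 rises to a double bond. C4-C3 rises to a double bond. C7-C5 rises to a double bond. C3-C7 drops to a single bond, and so does C5-C8. The ring as drawn has six atoms: S2, C4, C3, C7, C5 and C8. The formyl group is attached at C7 on both sides. C4 carries two hydrogens on the left; on the right it is the methylene end of a vinyl group on C7, and S2 is bonded to C8 alone.

The step drawn here, read from left to right, is a six-electron ring opening of a 2H-thiopyran, in which the bond from sulfur to the saturated ring carbon breaks, to an open-chain thiocarbonyl compound with a cis middle double bond.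

The saddle point and the minima on both sides were optimised at B3LYP-D3(BJ)/def2-SVP in gas phase, and every other level in these notes is a single point on those geometries. Open questions for myself: how high is the barrier at the geometry's own level, and what separates the two ends? How far do those numbers differ when only the basis set changes? And when the functional changes?

Read every energy as electronic energy at B3LYP-D3(BJ)/def2-SVP in the gas phase unless the sentence names something else, and every barrier as measured from the reactant at its lowest located minimum.

To open, the ring has to cross a barrier of 26.5 kcal/mol in electronic energy above the reactant at its lowest located minimum at B3LYP-D3(BJ)/def2-SVP in the gas phase. Between the two ends the calculation finds a reaction energy in electronic energy between the reactant and the product, each at its lowest located minimum at B3LYP-D3(BJ)/def2-SVP in the gas phase that comes to 17.1 kcal/mol.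

Next single point: same functional, other basis set. Here the ring faces a barrier of 27.3 kcal/mol in electronic energy above the reactant at its lowest located minimum at B3LYP-D3(BJ)/def2-TZVP//B3LYP-D3(BJ)/def2-SVP in the gas phase. The two ends on these same structures come out with a reaction energy in electronic energy between the reactant and the product, each at its lowest located minimum at B3LYP-D3(BJ)/def2-TZVP//B3LYP-D3(BJ)/def2-SVP in the gas phase that comes to 17.6 kcal/mol. As for the shift, in electronic energy in the gas phase, the change from B3LYP-D3(BJ)/def2-SVP to B3LYP-D3(BJ)/def2-TZVP//B3LYP-D3(BJ)/def2-SVP moves the barrier, counted from the reactant at its lowest located minimum, by 0.8 kcal/mol, which counts as about the same.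

Now the other functional, on the basis set that the geometries were optimised with. This level has a barrier of 32.4 kcal/mol in electronic energy above the reactant at its lowest located minimum at ωB97X-D/def2-SVP//B3LYP-D3(BJ)/def2-SVP in the gas phase, and for the two ends a reaction energy in electronic energy between the reactant and the product, each at its lowest located minimum at ωB97X-D/def2-SVP//B3LYP-D3(BJ)/def2-SVP in the gas phase that comes to 21.7 kcal/mol. Set beside the geometry's own level, in electronic energy in the gas phase, the change from B3LYP-D3(BJ)/def2-SVP to ωB97X-D/def2-SVP//B3LYP-D3(BJ)/def2-SVP raises the barrier, counted from the reactant at its lowest located minimum, by 5.9 kcal/mol.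

Last pairing: that second functional with its other basis set, so both parts of the level now differ from the geometry's own. The ring crosses a barrier of 32.3 kcal/mol in electronic energy above the reactant at its lowest located minimum at ωB97X-D/6-311+G(d,p)//B3LYP-D3(BJ)/def2-SVP in the gas phase, and the two ends give a reaction energy in electronic energy between the reactant and the product, each at its lowest located minimum at ωB97X-D/6-311+G(d,p)//B3LYP-D3(BJ)/def2-SVP in the gas phase that comes to 21.1 kcal/mol. For this final level, in electronic energy in the gas phase, the change from B3LYP-D3(BJ)/def2-SVP to ωB97X-D/6-311+G(d,p)//B3LYP-D3(BJ)/def2-SVP raises the barrier, counted from the reactant at its lowest located minimum, by 5.8 kcal/mol.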